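Let us put on the board what the forecaster could see: the two reactants `C[C:8](N)=[O:9]` and `O[CH2:6][CH2:1][OH:2]`, the two products `[O:2]=[CH2:1]` and `C[C:8](N)([OH:9])[CH2:6]O`, and the bonds that change. What it could not see is any number of the calculation. From the drawn structures we read this much ourselves. C6-C8 forms and H2-O9 forms. C1-C6 breaks and O2-H2 breaks. C1-O2 rises to a double bond, and C8-O9 drops to a single bond. The reacting atoms form a ring of six atoms at the transition state.

Now the forecaster's reasoning. The forecaster judged the amide carbonyl carbon to be a poor electrophile, and it reasoned that the nitrogen lone pair would blunt the appetite of that carbon for a new bond to carbon. The forecaster thought that nothing in the diol should make the cleavage between its two carbons easy. It reasoned that the single bonds exchanged would roughly balance, and that the amide's carbonyl pi bond should be worth more than the one gained in the small aldehyde. The products should therefore lie above the reactants, in the forecaster's view. From this the forecaster concluded that the barrier would be very high and that the transition state would be late. It pictured the new bond between the carbons as fairly short there, and it expected the hydrogen to sit largely on the amide oxygen.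

The RGD1 data set gives the saddle point and the energies: electronic energies at B3LYP-D3/TZVP in the gas phase, each side as the set optimised it, each molecule on its own. Ours, on the set's geometries, are the bond orders (Wiberg, IAO basis) and the IAO charges, at B3LYP-D3(BJ)/def2-SVP. The set assigned the saddle point to this reaction with a trained classifier, and it reports no path followed from it at a DFT level.

We begin with the geometry of the six-membered ring. For the new bond between the two carbons, the optimised saddle point has C6-C8 at 2.36 Å at the transition state. The forecast of 2.15 Å for C6-C8 came out 0.21 Å too short. Further round the ring is the hydrogen, and there we find H2-O9 at 1.00 Å. On that distance, the forecast of 1.20 Å for H2-O9 came out 0.20 Å too long. The two bonds that break complete the ring, with C1-C6 at 2.39 Å and O2-H2 at 1.68 Å.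

How far has each of the four bonds come in bond order? For the two bonds that form, C6-C8 stands at 36% of its change in bond order, and H2-O9 stands at 84% of its change in bond order. For the two bonds that break, C1-C6 stands at 69% of its change in bond order, and O2-H2 stands at 85% of its change in bond order. Across the set, the four forming and breaking bonds have made 68% of their change in bond order on average. As to where the saddle point lies between the two sides, the blind forecast that the transition state would be late holds: the saddle point is late.

That leaves the energies. For the two sides the data set has a reaction energy that comes to 21.1 kcal/mol. For the way back we write down a 45.6 kcal/mol reverse barrier above the separate products. In the forward direction the calculation gives a barrier of 66.7 kcal/mol above the separate reactants. The blind forecast of 52.0 kcal/mol for the barrier came out 14.7 kcal/mol too low.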